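I start with what is drawn. The diene is `CC[C:5]1=[CH:6][CH:1]=[CH:8]C1`, a five-membered ring with an ethyl group on C5. C5, C6, C1 and C8 are the diene carbons, and one ring methylene joins C5 to C8. The other molecule is `[CH2:3]=[C:7](C#N)C#N`. Its C7 carries two cyano groups, and C3 is a plain methylene end.

Which bonds must change? C5-C3 forms and C8-C7 forms. C6-C1 rises to a double bond. C5-C6, C1-C8 and C3-C7 each drop to a single bond. The reacting atoms close a ring of six at the transition state. The product is `CC[C@@]12C=C[C@@H](C1)C(C#N)(C#N)C2`, with the ethyl group at a bridgehead.

Now the expectation from the structures alone. The forecaster reasoned that the ring locks the diene in the shape it needs, so that no price would be paid for turning it. It reasoned that the two cyano groups pull down the empty orbital of the alkene, and that the barrier should therefore be low. For the reaction energy the forecaster argued that two pi bonds are traded for two sigma bonds, so that much energy should be released. It thought that losing the conjugation of the cyano groups with the alkene would take a bit off that release.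

I need a convention before any energy: barriers are counted from the separated molecules; unless something else is named they are given in electronic energy, in the gas phase, at ωB97M-V/def2-TZVP//B3LYP-D3(BJ)/def2-SVP. For the climb I get a barrier in electronic energy above the separated molecules at ωB97M-V/def2-TZVP//B3LYP-D3(BJ)/def2-SVP in the gas phase that comes to 6.7 kcal/mol. On that height, the blind forecast of 12.0 kcal/mol for the barrier in electronic energy above the separated molecules at ωB97M-V/def2-TZVP//B3LYP-D3(BJ)/def2-SVP in the gas phase came out 5.3 kcal/mol too high. The product side comes next, with a reaction energy in electronic energy between the separate, relaxed molecules of the two sides at ωB97M-V/def2-TZVP//B3LYP-D3(BJ)/def2-SVP in the gas phase that comes to -32.3 kcal/mol. The blind forecast of -30.0 kcal/mol for the reaction energy in electronic energy between the separate, relaxed molecules of the two sides at ωB97M-V/def2-TZVP//B3LYP-D3(BJ)/def2-SVP in the gas phase came out 2.3 kcal/mol too high.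

Same saddle point, other kinds of energy. I go one at a time. With the zero-point term, going from electronic energy to electronic energy with zero-point energy at B3LYP-D3(BJ)/def2-SVP in the gas phase raises the barrier, counted from the separated molecules, by 1.7 kcal/mol. For the enthalpy, going from electronic energy to enthalpy at B3LYP-D3(BJ)/def2-SVP in the gas phase raises the barrier, counted from the separated molecules, by 1.1 kcal/mol. The free energy of activation is the free energy of the transition state minus that of the chosen starting point, thermal and entropy terms included. Here going from electronic energy to free energy (harmonic, 1 atm) at B3LYP-D3(BJ)/def2-SVP in the gas phase raises the barrier, counted from the separated molecules, by 14.7 kcal/mol. With the other handling of the low modes I find a barrier in free energy (low modes after Grimme, 1 atm) above the separated molecules at ωB97M-V/def2-TZVP//B3LYP-D3(BJ)/def2-SVP in the gas phase that comes to 21.8 kcal/mol. Changing the standard state leaves me with a barrier in free energy (low modes after Grimme, 1 M) above the separated molecules at ωB97M-V/def2-TZVP//B3LYP-D3(BJ)/def2-SVP in the gas phase that comes to 19.9 kcal/mol.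

Now the starting point of the count. The two partners can form a complex before they react. From there the same saddle point shows a barrier in electronic energy above the complex of the two partners at ωB97M-V/def2-TZVP//B3LYP-D3(BJ)/def2-SVP in the gas phase that comes to 12.7 kcal/mol. The free-energy count from that zero is a barrier in free energy (low modes after Grimme, 1 atm) above the complex of the two partners at ωB97M-V/def2-TZVP//B3LYP-D3(BJ)/def2-SVP in the gas phase that comes to 15.0 kcal/mol. As for the distance between the two zeros, counted from the complex of the two partners the barrier in electronic energy at B3LYP-D3(BJ)/def2-SVP in the gas phase is 8.5 kcal/mol higher than counted from the separated molecules. Keep basis-set superposition in mind: with a double-zeta basis, partners that sit close use each other's basis functions, so the complex and the saddle point both come out a few kcal/mol too low relative to the separated molecules.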